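What met the forecaster first was a single drawing: `FC(F)(F)[C@@H:5]([CH:6]=[CH2:3])[CH2:9][C:4](F)=[CH2:8]>>FC(F)(F)/[CH:5]=[CH:6]/[CH2:3][CH2:8][C:4](F)=[CH2:9]`. As drawn, from left to right, this step is a Cope rearrangement. On the left, C5 carries the trifluoromethyl group and is joined to the vinyl unit of C6 and C3, and through C9 to C4, which bears the fluorine and the methylene end C8. The bond C5-C9 breaks and the new bond C3-C8 forms. In the same step C3-C6 drops to a single bond and C4-C8 drops to a single bond, while C6-C5 rises to a double bond and C9-C4 rises to a double bond.

The forecaster pictured the six reacting carbons as two allyl-like halves in a cyclic array. For the boat path the forecaster reasoned that the two halves would lie eclipsed over one another. That eclipsing should bring the central carbons and the terminal hydrogens into unfavourable contact. The forecaster judged that the boat barrier would stand above that of the chair. The trifluoromethyl group on C5 should weaken the breaking bond and lower the barrier. The forecaster thought that the fluorine on C4 should stabilise the delocalised three-carbon unit. The forecaster reasoned that neither group would change the synchronous pericyclic nature of the event. The forecaster inferred from these effects one figure for the barrier. The forecaster expected C3-C8 to stay slightly longer than C5-C9 at the saddle point because the trifluoromethyl group would labilise the old bond. The forecaster concluded that the transition state would be central along the path.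

Now to the calculation. In the optimised structure the reacting atoms form a ring of six atoms in a boat. The path has a single stage, and the saddle point has a single imaginary frequency of 488i cm-1. As a yardstick for the new bond there is C3-C8 measuring 1.54 Å at the product end of the path. The saddle point itself has C3-C8 measuring 2.18 Å at the transition state; the forecast of 2.20 Å for C3-C8 came out 0.02 Å too long, which counts as a hit. The old bond begins as C5-C9 measuring 1.55 Å at the reactant end of the path. At the saddle point the computed geometry shows C5-C9 measuring 2.18 Å at the transition state. The forecast of 2.15 Å for C5-C9 came out 0.03 Å too short, which counts as a hit.

The charges are IAO charges and the bond orders are of Wiberg's kind, in the IAO basis, at B3LYP-D3(BJ)/def2-SVP. The saddle point has C3-C8 with a bond order of 0.41 at the transition state and C5-C9 with a bond order of 0.41. The neighbouring bonds in the ring appear there as C3-C6 with a bond order of 1.47 and C4-C8 with a bond order of 1.43. The ring also holds C6-C5 with a bond order of 1.42 and C9-C4 with a bond order of 1.42. C3-C8 has made 42% of its change in bond order, and C5-C9 has made 58% of its change in bond order. On average the two forming and breaking bonds stand at 50% of their change in bond order, with a synchronicity of 0.84 at the transition state beside it. The blind forecast that the transition state would be central holds: the saddle point is central.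

What remains is the height of this path. Energies are given in enthalpy at ωB97M-V/def2-TZVP//B3LYP-D3(BJ)/def2-SVP in the gas phase and a barrier is counted from the reactant at its lowest located minimum, unless something else is named. Between the two ends of the path stands a reaction energy of 0.9 kcal/mol at ωB97M-V/def2-TZVP//B3LYP-D3(BJ)/def2-SVP in the gas phase, in enthalpy, between the reactant and the product, each at its lowest located minimum. The barrier in enthalpy above the reactant at its lowest located minimum in the gas phase, always with the saddle point and the minima on both sides as optimised at B3LYP-D3(BJ)/def2-SVP, comes to 36.9 kcal/mol at B3LYP-D3(BJ)/def2-SVP, 38.5 kcal/mol at B3LYP/6-31G(d), 41.4 kcal/mol at M06-2X/def2-TZVP, 39.4 kcal/mol at PBE0-D3(BJ)/def2-SVP and 43.2 kcal/mol at ωB97M-V/def2-TZVP. The blind forecast of 39.0 kcal/mol for the barrier in enthalpy above the reactant at its lowest located minimum at ωB97M-V/def2-TZVP//B3LYP-D3(BJ)/def2-SVP in the gas phase came out 4.2 kcal/mol too low.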